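`C[C:5]1(C)[CH:6]=[C:7](c2cccc(F)c2)[CH:2]=[CH:8][S:1]1`

Two methyl groups sit on C5, the saturated ring carbon bonded to sulfur S1, and a phenyl ring with a fluorine at its meta position sits on C7, two atoms along the ring from C5. The step as drawn is `C[C:5]1(C)[CH:6]=[C:7](c2cccc(F)c2)[CH:2]=[CH:8][S:1]1>>C[C:5](C)=[CH:6]/[C:7](c1cccc(F)c1)=[CH:2]\[CH:8]=[S:1]`. As drawn, from left to right, this step is a six-electron ring opening of a 2H-thiopyran, in which the bond from sulfur to the saturated ring carbon breaks, to an open-chain thiocarbonyl compound with a cis middle double bond.

The reactant, `C[C:5]1(C)[CH:6]=[C:7](c2cccc(F)c2)[CH:2]=[CH:8][S:1]1`, is a six-membered ring of five carbons and one sulfur. Reading round it from sulfur, S1 is bonded to C5 and to C8. C8 carries one hydrogen and is double-bonded to C2, which also carries one hydrogen and is single-bonded to C7. C7 is double-bonded to C6, and C6, with its one hydrogen, is single-bonded to C5.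

The product, `C[C:5](C)=[CH:6]/[C:7](=[CH:2]\[CH:8]=[S:1])c1cccc(F)c1`, has a chain that runs from C5 through C6, C7, C2 and C8 to S1. S1-C5 breaks. No bond joins two atoms that were unbonded in the reactant: each new bond on the product side is a second bond between atoms that were already neighbours. S1-C8 rises to a double bond, and S1 ends the chain with C8 as its one partner. C5-C6 rises to a double bond, which makes C5 an alkene carbon with two methyl groups and no hydrogen. C7-C2 also rises to a double bond, and this places the fluorinated phenyl ring on the middle double bond of the chain. C6-C7 drops to a single bond, and C2-C8 drops to a single bond.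

Only the level of the energy changes: the geometries are those of B3LYP-D3(BJ)/def2-SVP; all energies are electronic energies in the gas phase; by reaction energy is meant the difference between the reactant and the product, each at its lowest located minimum. At B3LYP/def2-SVP this step's reaction energy is 13.3 kcal/mol; at B3LYP-D3(BJ)/def2-SVP it is 14.7 kcal/mol; the shift is +1.4 kcal/mol. For this class (290 counted steps), the median shift is +2.7 kcal/mol, with eight of ten between +1.4 kcal/mol and +4.0 kcal/mol; among those counted, this step lies at the lower end of that span. For a further step of this class, add 2.7 kcal/mol to the value at B3LYP/def2-SVP, and the result estimates its reaction energy at B3LYP-D3(BJ)/def2-SVP; the margin is 1.3 kcal/mol, as far as that span reaches from the median; that margin is on the change of level alone. Applied to this step, the rule turns 13.3 kcal/mol into 16.0 kcal/mol (plus 2.7 kcal/mol), against 14.7 kcal/mol at B3LYP-D3(BJ)/def2-SVP; 1.3 kcal/mol apart, inside the margin.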